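`COC(=O)[C:2]1=[C:5](C)[O:10][C:8](=[O:1])[C:4]1=[O:7]`

Two bonds have to break here, O10-C8 and C8-C4, and no bond has to be made between atoms that were apart; read them off the reaction as drawn: `COC(=O)[C:2]1=[C:5](C)[O:10][C:8](=[O:1])[C:4]1=[O:7]>>COC(=O)[C:2]([C:5](C)=[O:10])=[C:4]=[O:7].[C-:8]#[O+:1]`. As drawn, from left to right, this step is a loss of carbon monoxide from a furan-2,3-dione to an alpha-oxoketene. What is the reactant? It is a five-membered ring of C2, C5, O10, C8 and C4, with a double bond between C2 and C5 and with carbonyl oxygens on two neighbouring ring carbons, O1 on C8 and O7 on C4. What else sits at the reacting atoms? C2 carries the methyl ester group and C5 a methyl group. Now look at the small product. C8 and O1 end as carbon monoxide: C8-O1 rises to a triple bond, drawn with a negative charge on C8 and a positive one on O1. And the large product? It is an open chain. O10-C5 rises to a double bond. C5 is now the carbonyl carbon of an acetyl group. C2-C5 drops to a single bond. C4-C2 rises to a double bond, and C4 is now the central carbon of the ketene. One level serves throughout, B3LYP-D3(BJ)/def2-SVP, and the energies are electronic; the structures are the gas-phase ones throughout, and a solvent model is laid on them in single-point calculations; barriers are heights above the reactant at its lowest located minimum. This step has a barrier of 32.0 kcal/mol in a conductor-like polarizable continuum model of acetonitrile and one of 33.1 kcal/mol in the SMD (solvation model based on density) continuum model of acetonitrile; that makes a shift of +1.1 kcal/mol. Across the 368 steps counted in this class, the median of the shifts is +1.2 kcal/mol, and +0.9 kcal/mol to +1.5 kcal/mol is the span of eight in ten; this step belongs to those counted and lies within that span. As for a further step of this class, the barrier in the conductor-like model of acetonitrile plus 1.2 kcal/mol serves as the estimate of the one in the SMD model of acetonitrile, in most cases within 0.3 kcal/mol, the farthest that the span runs from its median; the margin is as wide as the shift scatters in the class and says nothing of a model's accuracy. Carried out on this step, the rule gives 32.0 kcal/mol plus 1.2 kcal/mol, that is 33.2 kcal/mol; the barrier computed in the SMD model of acetonitrile is 33.1 kcal/mol; the gap, 0.1 kcal/mol, lies inside the margin; had nothing been added, 1.1 kcal/mol would lie between the two.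

How often such an estimate holds was counted on some computed cases of the class; for further cases it may hold less often.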